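The bonds to account for in `c1sc(C#CCN2C(=O)N([C@@H]([C@@H:9]([C@@H:4](O)[C@H]2Cc2ccccc2)[O:1][C:3](=[O:8])C)Cc2ccccc2)CC#Cc2sccc2)cc1>>[O:1]=[C:3]([OH:8])C.c1(C[C@@H]2[C:4](=[CH:9][C@H](N(C(=O)N2CC#Cc2sccc2)CC#Cc2cccs2)Cc2ccccc2)O)ccccc1` are O8-H4, which forms, and O1-C9 and C4-H4, which break. This is a loss of acetic acid from an acetate. The reactant is a seven-membered cyclic urea. Both ring nitrogens carry a chain with a carbon-carbon triple bond ending in a thiophene ring, and two ring carbons carry benzyl groups. O1 is the ester oxygen of the acetate on ring carbon C9. The neighbouring ring carbon, C4, bears a hydroxyl group and H4. C3 is the acetate carbon, bonded to O1 and to the carbonyl oxygen O8, the atom that receives H4. In the products, C3-O8 turns into a single bond, C3-O1 rises to a double bond, and C9-C4 becomes double, which gives an enol in the ring with the hydroxyl group on C4.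

Between C4 and O8, where does H4 stand at the transition state, and how long is O1-C9 there? The optimised reactant has an O1-C9 separation of 1.44 Å at the path's start and a C4-H4 distance of 1.09 Å at the reactant end of the path. The computation returns an O8-H4 distance of 1.29 Å and O1-C9 at 2.03 Å and C4-H4 at 1.32 Å in the transition state. Acetic acid carries O8-H4 at 0.97 Å at the path's product end. In what follows, the Wiberg bond orders come from GFN2-xTB. How much of each bond is present at the saddle point? Around H4 stand a C4-H4 bond order of 0.42 in the transition state and an O8-H4 bond order of 0.38. O1 and C9 share an O1-C9 bond order of 0.29. Within the acetate unit, C3 has a C3-O8 bond order of 1.39 and a C3-O1 bond order of 1.49. The two ring carbons share a C9-C4 bond order of 1.36.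

How high does the barrier lie, and where does the step finish? Barriers start from the minimum on the reactant side, as gas-phase free energy (low modes after Grimme, 1 atm and 298 K). The origin of both geometries and energies is the neural network potential OrbMol v2. The potential approximates ωB97M-V in def2-TZVPD. A small network taught on like steps at the potential's target DFT level adjusted the electronic energies and left the geometries unchanged. The computation finds a 47.7 kcal/mol barrier. The computed step has an energy change of 7.1 kcal/mol between the two end minima, with the products together as one complex. The barrier comes from one initial conformer. The thermal terms were taken from the potential without the correction.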